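How high is the barrier of this step, `N(C(=O)c1ccc(-[c:9]2[n:3][n:6][c:5](C)[n:2][n:11]2)cc1)[C@@H](CC(NO)=O)C(O)=O.[CH:1]1=[CH:4][C@H]2CC[C@@H]1C2>>[C@H](CC(=O)NO)(C(=O)O)NC(c1ccc([C@@:9]23[C@@H:1]4[C@H:4]([C@:5]([N:6]=[N:3]2)(C)[N:2]=[N:11]3)[C@H]2CC[C@@H]4C2)cc1)=O`, and what lengths do C9-C1 and C5-C4 have at its transition state?

The forecaster pictured the electron-poor ring as a diene reacting through C5 and C9, with the alkene of the norbornene as its partner. The forecaster saw the drawings, the bonds that change, the method and the questions, and no number.

Let us look at what the drawing itself offers. The ring of the substrate runs C5, N6, N3, C9, N11, N2 and back to C5. C5 bears a methyl group and C9 bears a benzene ring with an amide in the para position. The alkene carbons of the norbornene are C1 and C4. C9-C1 and C5-C4 form, C1-C4 drops from a double to a single bond, and in the product N6-N3 and N11-N2 are drawn as double bonds.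

The drawing shows a cycloaddition of an alkene to a tetrazine, as far as the bicycle that still holds nitrogen.

Take the energy next. The forecaster reasoned that the raised alkene orbital of the norbornene should lower the barrier. The forecaster assumed that in the gas phase dispersion would hold the alkene cage and the flat ring in close contact. It thought that part of this contact would be lost at the transition state. The forecaster concluded that a barrier counted from the bound pair should stand above one counted from separated partners.

Then come the lengths. Both new bonds were expected to form at one transition state. The forecaster reasoned that the aryl ring with its para amide should make C9 slightly more electrophilic. It thought that conjugation lost on pyramidalising should partly offset this. The methyl group was expected to make C5 slightly less electrophilic. The forecaster expected a fairly early transition state for a pair this activated. It concluded that C9-C1 should be the shorter new bond by a small margin.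

So much for the reasoning; let us turn to the calculation.

Behind both energies and geometries stands OrbMol v2, a neural network potential. The potential imitates ωB97M-V/def2-TZVPD. A small network trained on like steps at the potential's target DFT level corrected both geometries and energies.

Values are gas-phase electronic energy, counted from the complex of both partners.

The computation yields a barrier of 15.1 kcal/mol. The blind guess of 15.0 kcal/mol for the barrier proved 0.1 kcal/mol too low. The step as a whole carries a -22.1 kcal/mol reaction energy from one end of the path to the other. Just one starting arrangement and conformer of the partners was followed.

Next, let us see how the bonds look at the transition state. The charges and the Wiberg bond orders come from GFN2-xTB. The new bonds show a bond order of 0.26 for C9-C1 at the transition state and a bond order of 0.30 for C5-C4. The alkene bond carries a bond order of 1.52 for C1-C4. Around C9 the ring has a bond order of 1.26 for N3-C9 and a bond order of 1.22 for C9-N11. Around C5 it has a bond order of 1.25 for C5-N6 and a bond order of 1.22 for C5-N2. The two nitrogen-nitrogen links show a bond order of 1.51 for N6-N3 and a bond order of 1.56 for N11-N2.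

Finally, the lengths you asked about. For comparison, the finished bonds have a C9-C1 distance of 1.56 Å at the product end of the path and C5-C4 measuring 1.55 Å at the path's end. The computed saddle point has C9-C1 measuring 2.20 Å. The guess of 2.20 Å for C9-C1 was right to the printed digit. Its partner bond shows C5-C4 measuring 2.15 Å at the transition state. The guess of 2.25 Å for C5-C4 lay 0.10 Å too long.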